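`N/[CH:3]=[CH:4]\O.[H]/N=[CH:2]\[NH:8]N`

Which bonds have to be made and broken here, C2-C4, N8-C3 and N8-C2, in the reaction `N/[CH:3]=[CH:4]\O.[H]/N=[CH:2]\[NH:8]N>>[H]/N=[CH:2]\[CH:4](O)[CH:3](N)[NH:8]N`? In this step, as in every member of its class, a carbon-carbon bond forms, a carbon-nitrogen bond forms, a carbon-nitrogen bond breaks and a carbon-carbon double bond becomes a single bond; the members are steps that start from two molecules, all from a public data set and recomputed here. The sorting looks at the changing bonds and at which of them share an atom, at nothing beyond in the molecules; the members hold up to 10 non-hydrogen atoms.

What are the two molecules? One is a two-carbon alkene with its double bond between C3 and C4. C3 bears an amino group and one hydrogen; C4 bears a hydroxyl group and one hydrogen. The other molecule has a single carbon, C2, which bears one hydrogen, an imino group and N8. N8 bears one hydrogen and an amino group.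

Which atoms does each change join or part? C2-C4 forms between the carbon of the second molecule and the hydroxyl-bearing end of the alkene. N8-C3 forms between N8 and the amino-bearing end. N8-C2 breaks, and C4-C3 drops to a single bond.

What do the reacting atoms make at the saddle point? There C2, C4, C3 and N8 stand in a ring of four atoms.

What is new in the product? It is one open chain with C4 between C2 and C3. C2 now bears C4 where it bore N8, C4 now bears C2 beside its hydroxyl group, and C3 now bears N8 beside its amino group.

Gas phase, electronic energies, barriers from the separated molecules; the geometries come from B3LYP-D3(BJ)/def2-SVP. Between B3LYP/def2-SVP and B3LYP-D3(BJ)/def2-SVP this step's barrier moves by -6.4 kcal/mol: from 54.1 kcal/mol to 47.7 kcal/mol. Eight of ten of the 217 steps of its class computed alike show a move between -9.3 kcal/mol and -5.9 kcal/mol, with a median of -7.1 kcal/mol: this step lies inside that span. Take the barrier at B3LYP/def2-SVP of a next step computed alike and add the median of its class; the barrier at B3LYP-D3(BJ)/def2-SVP should lie within 2.2 kcal/mol of that: it held in eight of ten or more of these steps. If nothing is added, this step's barrier at B3LYP/def2-SVP is 6.4 kcal/mol off the one at B3LYP-D3(BJ)/def2-SVP; the sum with the median, 47.0 kcal/mol, is 0.7 kcal/mol off, within the allowance. The 217 steps counted include this step.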